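`C[c:5]1o[c:9](C)[cH:3][cH:6]1.O=[N+]([O-])[CH:4]=[CH2:1]`

Six carbon atoms carry all the change in this step, and at the saddle point they make up a ring of six: C5, C6, C3 and C9 from the furan, C4 and C1 from the alkene. The furan is `C[c:5]1[cH:6][cH:3][c:9](C)o1`, with a methyl group on each of the two carbons next to oxygen, C5 and C9. Its partner is `[CH2:1]=[CH:4][N+](=O)[O-]`, where C4 bears the nitro group and C1 is the plain methylene end. Two new bonds, C5-C1 and C9-C4, tie the molecules into the oxygen-bridged bicycle `C[C@:5]12[CH:6]=[CH:3][C@:9](C)(O1)[C@@H:4]([N+](=O)[O-])[CH2:1]2`. Inside the old furan, C5-C6 and C3-C9 each drop to a single bond, while C6-C3 rises to a double bond. The alkene bond C1-C4 drops to a single bond. The approach studied is the endo one.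

A chemist who finds a barrier for such a step in a paper reads a number tied to one method. How does that number differ when other methods are put on the same structures? Some bookkeeping comes before any energy: barriers are counted from the separated molecules; unless something else is named they are given in electronic energy, in the gas phase, at B3LYP-D3(BJ)/def2-SVP. The saddle point and the minima on both sides were optimised there, and each of the other levels is a single point on those structures.

Three other levels were tried, and the shifts are told one after another. To begin, in electronic energy in the gas phase, the change from B3LYP-D3(BJ)/def2-SVP to M06-2X/6-31G(d)//B3LYP-D3(BJ)/def2-SVP moves the barrier, counted from the separated molecules, by 0.5 kcal/mol, which counts as about the same. Next, in electronic energy in the gas phase, the change from B3LYP-D3(BJ)/def2-SVP to PBE0-D3(BJ)/def2-SVP//B3LYP-D3(BJ)/def2-SVP lowers the barrier, counted from the separated molecules, by 3.3 kcal/mol. For the third one, in electronic energy in the gas phase, the change from B3LYP-D3(BJ)/def2-SVP to ωB97M-V/def2-TZVP//B3LYP-D3(BJ)/def2-SVP raises the barrier, counted from the separated molecules, by 4.6 kcal/mol.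

What heights stand behind these shifts? The starting value is a barrier in electronic energy above the separated molecules at B3LYP-D3(BJ)/def2-SVP in the gas phase that comes to 7.7 kcal/mol. The calculation then gives a barrier in electronic energy above the separated molecules at M06-2X/6-31G(d)//B3LYP-D3(BJ)/def2-SVP in the gas phase that comes to 8.2 kcal/mol. Next in the row stands a barrier in electronic energy above the separated molecules at PBE0-D3(BJ)/def2-SVP//B3LYP-D3(BJ)/def2-SVP in the gas phase that comes to 4.4 kcal/mol. The row ends with a barrier in electronic energy above the separated molecules at ωB97M-V/def2-TZVP//B3LYP-D3(BJ)/def2-SVP in the gas phase that comes to 12.3 kcal/mol.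

And what does forming the bicycle return? At the geometry's own level the answer is a -14.2 kcal/mol reaction energy in electronic energy between the separate, relaxed molecules of the two sides at B3LYP-D3(BJ)/def2-SVP in the gas phase. The second level yields a -20.0 kcal/mol reaction energy in electronic energy between the separate, relaxed molecules of the two sides at M06-2X/6-31G(d)//B3LYP-D3(BJ)/def2-SVP in the gas phase. The third comes out with a -22.7 kcal/mol reaction energy in electronic energy between the separate, relaxed molecules of the two sides at PBE0-D3(BJ)/def2-SVP//B3LYP-D3(BJ)/def2-SVP in the gas phase. The fourth has a -18.5 kcal/mol reaction energy in electronic energy between the separate, relaxed molecules of the two sides at ωB97M-V/def2-TZVP//B3LYP-D3(BJ)/def2-SVP in the gas phase.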